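How high is the barrier for this step? We turn to the drawing and read it slowly. `CN1CCN(C(=O)c2cc3c([C:3](C)=[O:2])cccc3[nH]2)CC1.[RuH:1]<-1<-2<-3<-4<-5<-6(<-[c]7([cH]1[c]5([cH]4[c]2([cH]73)C)C)C)[N](S(=O)(c1ccc(cc1)C)=O)CC[NH2:6]6>>CN1CCN(C(=O)c2cc3c([C@@H:3](C)[OH:2])cccc3[nH]2)CC1.[Ru:1]<-1<-2<-3<-4<-56(<-[cH]7[c]5([cH]1[c]2(C)[cH]4[c]73C)C)[NH:6]CC[N]6S(=O)(=O)c1ccc(C)cc1`

The origin of the energies and geometries is OrbMol v2, a neural network potential. On the left of the board we have a ketone. C3 bears a methyl group and the oxygen O2, and it sits on the benzene ring of an indole. The pyrrole ring of that indole carries an amide of methylpiperazine, and its nitrogen keeps its hydrogen. The partner is a ruthenium complex. The ligands of Ru1 at the start include mesitylene and a tosylated ethylenediamine. The diamine closes a five-membered ring with the metal, the tosyl group sits on one of its nitrogens, and the other nitrogen is N6, which holds H6. Ru1 also holds H1. What happens here is the reduction of a carbonyl group by a ruthenium hydride and the amine bound beside it. In the drawing C3-H1 and O2-H6 form while Ru1-H1 and N6-H6 break. The amide and the methylpiperazine sit at the far end of the ketone, away from these atoms.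

The drawing leaves questions open. Do the partners stay together at both ends of the step? Which way round does the ketone meet the metal? How far has each hydrogen travelled at the saddle point? Do the hydrogens cross in one event, or does the hydride go ahead alone?

We begin in the first minimum. At the start and at the end the two molecules make up one complex. The aromatic ring on C3 faces the ring ligand of Ru1, and the opposite arrangement was not computed.

Now we follow the hydride. At the saddle point C3-H1 is 1.23 Å, and at the saddle point Ru1-H1 is 1.97 Å. The angle Ru1-H1-C3 measures 150° at the saddle. We turn to the proton. N6-H6 reads 1.14 Å in the transition state, and at the saddle point O2-H6 is 1.38 Å. The angle N6-H6-O2 measures 168° at the saddle. We check the heavy atoms as well: at the saddle point O2-C3 reads 1.33 Å, and Ru1-N6 is 2.09 Å at the saddle. At the transition state the hydride lies nearer to carbon than to the metal but still bridges both, and the proton is on the move. A stop on the way, at an ion pair in which only the hydride has moved, is not ruled out by this method, and it would mean a second saddle point.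

In the second minimum C3 is a stereocentre, carrying the hydroxyl group O2-H6, the former H1, the methyl group and the indole. The ruthenium partner now holds N6 as an amido nitrogen. No bond lengths are given for the start and the end, as too few were checked.

OrbMol v2 imitates ωB97M-V/def2-TZVPD, and a small network taught at this level on similar steps corrected its electronic energies. Now we write the energies on the board. Energies are gas-phase electronic energy, counted from the starting minimum. We read off a 21.8 kcal/mol barrier, and that answers our opening question. The start is one located arrangement of the partners, in one conformer, which need not be the lowest. The second minimum sits 7.0 kcal/mol above the first, which leaves an activation barrier of 14.8 kcal/mol for the way back. Zero-point energy is missing from the electronic energies, and a hydrogen moves in this step.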